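`O=[c:1]1[o:2][c:4](C2CCC2)[n:5][n:6]1C1CC1`

The five-membered ring of the reactant holds the carbonyl carbon C1 between O2 and N6. A cyclopropyl group sits on N6, a cyclobutyl group sits on C4, and N5 links C4 to N6. The step as drawn is `O=[c:1]1[o:2][c:4](C2CCC2)[n:5][n:6]1C1CC1>>O=[C:1]=[O:2].C1CC([C:4]#[N+:5][N-:6]C2CC2)C1`. The step drawn here, read from left to right, is a loss of carbon dioxide from a 1,3,4-oxadiazol-2(3H)-one to a nitrile imine. Two ring bonds break, C4-O2 and N6-C1. C1 departs with O2 and the exocyclic oxygen as carbon dioxide, and C1-O2 rises to a double bond. C4, N5 and N6 stay joined as a chain that keeps the cyclobutyl group on C4 and the cyclopropyl group on N6. The product is drawn with a triple bond at C4-N5, a positive formal charge on N5 and a negative formal charge on N6.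

How high is the saddle point of this step? Does the quoted height change with the kind of energy, and with the level of theory at fixed geometries? Unless something else is named, barriers are counted from the reactant at its lowest located minimum and given in electronic energy, in the gas phase, at ωB97M-V/def2-TZVP//B3LYP-D3(BJ)/def2-SVP. The calculation gives a 60.4 kcal/mol barrier at ωB97M-V/def2-TZVP//B3LYP-D3(BJ)/def2-SVP in the gas phase, in electronic energy, above the reactant at its lowest located minimum.

What becomes of this value as the vibrations enter? With the zero-point term included, the step has a 56.9 kcal/mol barrier at ωB97M-V/def2-TZVP//B3LYP-D3(BJ)/def2-SVP in the gas phase, in electronic energy with zero-point energy, above the reactant at its lowest located minimum. Passing to enthalpy, the step shows a 57.7 kcal/mol barrier at ωB97M-V/def2-TZVP//B3LYP-D3(BJ)/def2-SVP in the gas phase, in enthalpy, above the reactant at its lowest located minimum. The harmonic free energy brings a 54.7 kcal/mol barrier at ωB97M-V/def2-TZVP//B3LYP-D3(BJ)/def2-SVP in the gas phase, in free energy (harmonic, 1 atm), above the reactant at its lowest located minimum. The treatment of low modes after Grimme gives each vibration an entropy between that of a harmonic oscillator and that of a free rotor, closer to the rotor the softer the vibration, while zero-point energy and enthalpy stay harmonic. With that treatment, the step has a 55.7 kcal/mol barrier at ωB97M-V/def2-TZVP//B3LYP-D3(BJ)/def2-SVP in the gas phase, in free energy (low modes after Grimme, 1 atm), above the reactant at its lowest located minimum. For the other standard state, the harmonic treatment yields a 54.7 kcal/mol barrier at ωB97M-V/def2-TZVP//B3LYP-D3(BJ)/def2-SVP in the gas phase, in free energy (harmonic, 1 M), above the reactant at its lowest located minimum. The treatment after Grimme at that standard state yields a 55.7 kcal/mol barrier at ωB97M-V/def2-TZVP//B3LYP-D3(BJ)/def2-SVP in the gas phase, in free energy (low modes after Grimme, 1 M), above the reactant at its lowest located minimum.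

The structures can now stay fixed while the method of the energy changes. Keeping the structures of the saddle point and of the minima on both sides as B3LYP-D3(BJ)/def2-SVP gave them, the barrier in electronic energy above the reactant at its lowest located minimum in the gas phase is 55.1 kcal/mol at B3LYP-D3(BJ)/def2-SVP, 55.3 kcal/mol at B3LYP/6-31G(d), 55.9 kcal/mol at B3LYP-D3(BJ)/6-31G(d), 61.0 kcal/mol at PBE0-D3(BJ)/def2-SVP and 60.4 kcal/mol at ωB97M-V/def2-TZVP. Each value can be set against the level of the geometry itself. In the first comparison, from B3LYP-D3(BJ)/def2-SVP to B3LYP/6-31G(d)//B3LYP-D3(BJ)/def2-SVP the barrier, counted from the reactant at its lowest located minimum, moves by 0.2 kcal/mol: the two values count as about the same; both barriers are in electronic energy in the gas phase. In the second, from B3LYP-D3(BJ)/def2-SVP to B3LYP-D3(BJ)/6-31G(d)//B3LYP-D3(BJ)/def2-SVP the barrier, counted from the reactant at its lowest located minimum, moves by 0.8 kcal/mol: the two values count as about the same; both barriers are in electronic energy in the gas phase. In the third, from B3LYP-D3(BJ)/def2-SVP to PBE0-D3(BJ)/def2-SVP//B3LYP-D3(BJ)/def2-SVP the barrier, counted from the reactant at its lowest located minimum, rises by 5.9 kcal/mol; both barriers are in electronic energy in the gas phase.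

Where does the step lead? The path has a reaction energy of 41.6 kcal/mol at B3LYP-D3(BJ)/def2-SVP in the gas phase, in electronic energy, between the minima at the two ends of the path. It also has a reaction energy of 47.6 kcal/mol at ωB97M-V/def2-TZVP//B3LYP-D3(BJ)/def2-SVP in the gas phase, in electronic energy, between the minima at the two ends of the path.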